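At first sight of `CC(=O)[C@]1(C)C[C@@H:1]2[CH:8]=[CH:6][C@H:7]1[C:2](=O)[O:9]2>>O=[C:2]=[O:9].CC(=O)[C@]1(C)C[CH:1]=[CH:8][CH:6]=[CH:7]1`, the forecaster thought of a bridged lactone that would split into carbon dioxide and a cyclohexadiene. As drawn, from left to right, this step is a retro-Diels-Alder loss of carbon dioxide from the bicyclic adduct of a 2-pyrone and an alkene.

What can be read off before anything is computed? C1 and C7 are the bridgeheads. C1 carries the ring oxygen O9, C7 carries the carbonyl carbon C2, and O9 and C2 are joined to each other in the lactone link. A two-carbon alkene bridge, C8 and C6, runs from C1 to C7. The third bridge runs from C1 through a methylene group to a quaternary carbon, which bears an acetyl group and a methyl group and stands on C7. Two bonds break, C7-C2 and C1-O9. C2 and O9 leave with the carbonyl oxygen as carbon dioxide, and O9-C2 rises to a double bond. In the remaining ring, C8-C1 and C7-C6 rise to double bonds and C6-C8 drops to a single bond.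

What has to be judged from that drawing alone? Three things: the height of the barrier, the lengths of the two breaking bonds at the saddle point, and the look of the saddle point.

For the barrier, the forecaster reasoned that two bonds must be stretched before the new double bonds gain much of their strength. It thought that the acetyl and methyl groups would not conjugate with the forming diene and should change the barrier only slightly. It guessed a figure for the climb on those grounds.

For the lengths, the forecaster argued that the carbon-oxygen bond C1-O9 would be the weaker one. Its cleavage should put positive character on an allylic carbon and should make the oxygen part of a carboxylate-like fragment. The forecaster concluded that C1-O9 would run ahead and would be the longer of the two at the saddle point, with C7-C2 somewhat shorter. The forecaster pictured both bonds as strongly stretched at that point, while the diene and carbon dioxide would still be incomplete in their geometries. It inferred that the transition state would be central.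

So much for the reasoning. Which numbers answer it? Before any energy can mean anything, its terms have to be fixed: the setting, unless another is named: electronic energy, ωB97M-V/def2-TZVP//B3LYP-D3(BJ)/def2-SVP, the gas phase, with a barrier measured from the reactant at its lowest located minimum.

How do the two sides compare? Between them stands a reaction energy of -1.7 kcal/mol between the separate, relaxed molecules of the two sides, in electronic energy at ωB97M-V/def2-TZVP//B3LYP-D3(BJ)/def2-SVP in the gas phase.

The next question is the height of the pass between them. For that climb the calculation gives a 37.5 kcal/mol barrier above the reactant at its lowest located minimum, in electronic energy at ωB97M-V/def2-TZVP//B3LYP-D3(BJ)/def2-SVP in the gas phase. The blind forecast of 30.0 kcal/mol for the barrier in electronic energy above the reactant at its lowest located minimum at ωB97M-V/def2-TZVP//B3LYP-D3(BJ)/def2-SVP in the gas phase was 7.5 kcal/mol too low.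

A barrier says nothing yet about the shape of the structure at its top. What has to be known there is how long each breaking bond has become. Take the carbon-carbon bond. The computed path runs from C7-C2 at 1.53 Å at the reactant end of the path to C7-C2 at 1.78 Å at the transition state. The forecast of 2.12 Å for C7-C2 was 0.34 Å too long.

Now the carbon-oxygen bond. Its stretch runs from C1-O9 at 1.46 Å at the reactant end of the path to C1-O9 at 2.22 Å at the transition state. The forecast of 2.20 Å for C1-O9 was 0.02 Å too short, which counts as a hit.

How far has each bond gone toward its product? A second measure has to answer that. Charges are IAO charges and bond orders are Wiberg bond orders in the IAO basis, at B3LYP-D3(BJ)/def2-SVP. The two breaking bonds carry a bond order of 0.60 for C7-C2 at the transition state and a bond order of 0.25 for C1-O9. C7-C2 has covered 36% of the way to its product bond order, and C1-O9 has covered 72% of the way to its product bond order.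

What of the other bonds? The carbon ring shows a bond order of 1.25 for C7-C6 and a bond order of 1.42 for C8-C1. The same structure has a bond order of 1.47 for C6-C8, while the departing fragment has a bond order of 1.52 for O9-C2.

One overall measure remains: on average the two breaking bonds stand at 54% of their change in bond order. That leaves the look of the saddle point: the blind forecast that the transition state would be central holds: the saddle point is central.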